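A: Start from the two structures, `CC(C)C[C@:7]1(C)[CH:2]=[CH:3][C:8]1=O>>CC(C)C/[C:7](C)=[CH:2]\[CH:3]=[C:8]=O`. The left side is a ring of four carbon atoms, and the right side is an open chain.

B: What sits on the reacting atoms?

A: C7 is a quaternary ring carbon: it carries a methyl group and an isobutyl group and is bonded to C2 and C8. C8 is the carbonyl carbon and is bonded to C3 and C7. C2 and C3 each carry one hydrogen and share the ring double bond.

B: And on the right?

A: The atoms are the same, so the two sides are isomers. The methyl group and the isobutyl group stay on C7, each hydrogen stays on its carbon, and the oxygen stays on C8.

B: Which bonds change as drawn?

A: C8-C7 breaks. C3-C2 drops to a single bond. C2-C7 rises to a double bond, and C8-C3 rises to a double bond. C8 then has two double bonds, one to C3 and one to oxygen.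

A: As drawn, from left to right, this step is an electrocyclic ring opening of a cyclobutenone to a vinylketene.

B: Then let us follow it along the path. What are the terms for the numbers?

A: Unless something else is named, an energy here is an electronic energy at B3LYP-D3(BJ)/def2-SVP in the gas phase, and a barrier is counted from the minimum at the reactant end of the path. By bond order is meant the Wiberg bond order in the IAO basis, by charge the IAO charge.

B: Look at C8-C7, the bond that breaks. How long is it partway along, and what is its bond order?

A: In the calculation, 51% into the stretch of the path in which the bonds change, the electronic energy at B3LYP-D3(BJ)/def2-SVP in the gas phase stands at 25.7 kcal/mol above the minimum at the reactant end of the path; C8-C7 is 2.04 Å long (bond order 0.51).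

B: At what place in the stretch has C8-C7 reached the midpoint of its change?

A: On the computed path, C8-C7 has made half of its change by 54% of the stretch of the path in which the bonds change.

B: Where does the transition state lie?

A: On the same path, the transition state lies at 59% of that stretch.

B: Is it early or late, going by the breaking bond?

A: Early or late is judged here by the bond order: the breaking bond has come 59% of its way at the transition state (early under 40%, late over 60%), which makes it central; the place on the way, in per cent of the stretch, is a second measure.

B: How high is the top?

A: The calculation finds a barrier of 26.8 kcal/mol at B3LYP-D3(BJ)/def2-SVP in the gas phase, in electronic energy, above the minimum at the reactant end of the path. Beside it stands a barrier of 30.4 kcal/mol at ωB97M-V/def2-TZVP//B3LYP-D3(BJ)/def2-SVP in the gas phase, in electronic energy, above the minimum at the reactant end of the path. The path has a single stage.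

B: Now past the top. What is left of C8-C7 toward the close of the stretch?

A: By the calculation, 98% into the stretch of the path in which the bonds change, the electronic energy at B3LYP-D3(BJ)/def2-SVP in the gas phase stands at 16.1 kcal/mol above the minimum at the reactant end of the path; C8-C7 is 2.45 Å long (bond order 0.11). From the point at 98% of that stretch the energy has 23.5 kcal/mol yet to fall to the minimum at the product end of the path. The step as a whole has a reaction energy of -7.4 kcal/mol at B3LYP-D3(BJ)/def2-SVP in the gas phase, in electronic energy, between the minima at the two ends of the path.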